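`c1ccc(O[C@H:1]([CH2:7][CH:2]=[CH2:8])[CH:3]=[CH2:6])cc1>>c1ccc(O/[CH:1]=[CH:3]/[CH2:6][CH2:8][CH:2]=[CH2:7])cc1`

`FC(F)(F)c1cccc([C@@H:1]([CH2:7][CH:2]=[CH2:8])[CH:3]=[CH2:6])c1>>FC(F)(F)c1cccc(/[CH:1]=[CH:3]/[CH2:6][CH2:8][CH:2]=[CH2:7])c1`

Read from left to right, both reactions drawn here are of one class: each is a Cope rearrangement.

The single change between the two structures is the group on C1: the phenoxy member has a phenoxy group there, attached through its oxygen, and the 3-(trifluoromethyl)phenyl member has a 3-(trifluoromethyl)phenyl group, attached directly through a ring carbon. Everything else in the reacting part is identical, and the atom labels are the same in both.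

What each molecule is: a six-carbon chain running C8, C2, C7, C1, C3, C6, with a double bond at each end, C8-C2 and C3-C6. C1 is the stereocentre, carrying one hydrogen, C7, C3 and the varied group.

Bond changes, for both members: C8-C6 forms, joining the two terminal methylene carbons, and C7-C1 breaks. C8-C2 and C3-C6 each drop to a single bond, and C2-C7 and C1-C3 each rise to a double bond.

Note to self on position: the varied group sits directly on C1, an atom that loses a bond. In the 3-(trifluoromethyl)phenyl member, the trifluoromethyl group itself is further off, on the ring, two ring bonds from the carbon attached to C1.

Products: again a six-carbon chain with a double bond at each end. C1-C3 is drawn E, with the varied group still on C1, and C2-C7 ends in a methylene at C7.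

The geometries come from B3LYP-D3(BJ)/def2-SVP for both levels; the two barriers have the same kind of zero: the reactant at its lowest located minimum; electronic energy and the gas phase apply to every barrier here; gaps of 1.0 kcal/mol or less are left uncalled.

At M06-2X/def2-TZVP, the phenoxy member has a barrier of 36.5 kcal/mol and the 3-(trifluoromethyl)phenyl member one of 32.5 kcal/mol; between the two lies a gap of 4.0 kcal/mol, the 3-(trifluoromethyl)phenyl member being the lower.

For the phenoxy member the barrier at ωB97M-V/def2-TZVP is 39.0 kcal/mol, for the 3-(trifluoromethyl)phenyl member it is 35.6 kcal/mol: the two lie 3.4 kcal/mol apart, and the 3-(trifluoromethyl)phenyl member has the lower barrier.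

Set against M06-2X/def2-TZVP, ωB97M-V/def2-TZVP moves the phenoxy member's barrier by +2.5 kcal/mol and the 3-(trifluoromethyl)phenyl member's by +3.1 kcal/mol: the gap (the 3-(trifluoromethyl)phenyl member's barrier less the phenoxy member's) goes from -4.0 kcal/mol to -3.4 kcal/mol and so moves by 0.6 kcal/mol.

For the 279 pairs counted in this class, which 226 reactions make up, the median size of a barrier's move is 2.4 kcal/mol, that of a gap's move 0.3 kcal/mol; 0.5 kcal/mol or less is the move of eight gaps in ten; 167 of the pairs have a gap that is called at M06-2X/def2-TZVP: at ωB97M-V/def2-TZVP the order is kept in 152 of these, turned round in none and too close to call in 15; the class's count takes in this pair too.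

As for a further pair of this class, what the gap is at M06-2X/def2-TZVP serves as the estimate at ωB97M-V/def2-TZVP, and eight of ten stay within 0.5 kcal/mol of that; against a gap's 0.3 kcal/mol, a barrier's own median move is 2.4 kcal/mol: twice as much or more; what is counted is what the change of level does to a pair's gap, not the error of either level.

This pair's gap moves by 0.6 kcal/mol, beyond the allowance of 0.5 kcal/mol; the order of the two holds, with the 3-(trifluoromethyl)phenyl member the lower at M06-2X/def2-TZVP as at ωB97M-V/def2-TZVP.

How often such an estimate holds was counted on some computed cases of the class; for further cases it may hold less often.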